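Which bonds have to be made and broken, between which labelled atoms, in `C[Si](C)(C)C[C-:5]([N+:3]#[C:7]C)[C:2](C)=[O:8]>>C[Si](C)(C)C[c:5]1[n:3][c:7](C)[o:8][c:2]1C`?

The step drawn here, read from left to right, is a ring closure of a C-acyl nitrile ylide to an oxazole.

One bond has to be made, C7-O8, and none has to be broken. In the reactant, C5 carries the formal negative charge and has three neighbours: N3, the acetyl carbon C2, and a methylene group that links it to the trimethylsilyl group. N3 carries the formal positive charge and is triply bonded to C7, which bears a methyl group. C2 bears a methyl group of its own and is doubly bonded to the oxygen O8. In the same step, C2-O8 drops to a single bond, C7-N3 drops from a triple to a double bond, and C5-C2 rises to a double bond. The product holds a new five-membered ring through C5, N3, C7, O8 and C2, with C7 now bonded to both N3 and O8 and the formal charges on C5 and N3 gone.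

Gas phase, electronic energies, barriers from the reactant at its lowest located minimum; the geometries come from B3LYP-D3(BJ)/def2-SVP. Between M06-2X/def2-TZVP and ωB97M-V/def2-TZVP this step's barrier moves by -2.0 kcal/mol: from 5.9 kcal/mol to 3.9 kcal/mol. The 53 steps of its class computed alike show -1.9 kcal/mol in the median for that change, eight of ten between -3.2 kcal/mol and -1.3 kcal/mol: this step lies inside that span. Take the barrier at M06-2X/def2-TZVP of a next step computed alike and add the median of its class; the barrier at ωB97M-V/def2-TZVP should lie within 1.3 kcal/mol of that: of the steps counted, eight of ten or more bear that out. Left as they are, this step's two barriers are 2.0 kcal/mol apart; the sum with the median is 4.0 kcal/mol, 0.1 kcal/mol the distance left: within the allowance. This step belongs to the 53 steps counted.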